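`C[C:3]#[N+:7][CH2-:6].C[C:5]#[C:8]c1ccoc1>>C[C:3]1=[N:7][CH2:6][C:5](C)=[C:8]1c1ccoc1`

`[CH:3]#[N+:7][CH2-:6].C[C:5]#[C:8]c1ccoc1>>C[C:5]1=[C:8](c2ccoc2)[CH:3]=[N:7][CH2:6]1`

Each of the two reactions drawn here, read from left to right, is a 1,3-dipolar cycloaddition of a nitrile ylide to an alkyne.

What stays the same in both reactions is the alkyne, the order of atoms in the ylide, and the pair of bonds that is made. The alkyne carries a methyl group on C5 and a furan ring on C8, and these two carbons are joined by the triple bond. The ylide is a chain of three heavy atoms: the methylene carbon C6 with its formal negative charge, then N7 with its formal positive charge, then C3, bound to N7 by a triple bond. The ends of this chain, C3 and C6, meet the ends of the alkyne triple bond. Two bonds form, C3-C8 and C6-C5, and no bond is drawn as breaking. In the same step C8-C5 and C3-N7 each drop to a double bond.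

The one group that is changed stands on C3: the methyl member has a methyl group there, the hydrogen member a hydrogen atom. It therefore sits directly on a reacting atom, one end of the new bond C3-C8. Each product is a five-membered ring holding one nitrogen atom and two double bonds, one between carbon and nitrogen and one between two carbons.

Each structure is the one optimised in the gas phase, and the solvent model is laid on it by a single point; the barriers are told in electronic energy, all of them at B3LYP-D3(BJ)/def2-SVP; two barriers that lie 1.0 kcal/mol or less apart count as too close to call; a barrier means, for both members, the height above the separated molecules.

In the gas phase the calculation gives 7.9 kcal/mol for the methyl member and 10.2 kcal/mol for the hydrogen member; between the two lies a gap of 2.3 kcal/mol, the methyl member being the lower.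

In a conductor-like polarizable continuum model of acetonitrile, the methyl member has a barrier of 9.7 kcal/mol and the hydrogen member one of 12.1 kcal/mol; the gap is 2.4 kcal/mol, and the lower barrier is the methyl member's.

The barriers move by +1.8 kcal/mol for the methyl member and by +1.9 kcal/mol for the hydrogen member between the gas phase and the conductor-like model of acetonitrile; the gap between the two, counted as the hydrogen member's barrier less the methyl member's, changes from +2.3 kcal/mol to +2.4 kcal/mol, by 0.1 kcal/mol.

For the 136 pairs counted in this class, which 153 reactions make up, a single barrier moves by a median of 1.8 kcal/mol, the gap of a pair by a median of 0.5 kcal/mol, signs left aside; eight of ten gaps keep within 0.9 kcal/mol; among the 99 pairs with a called gap in the gas phase the order is the same in the conductor-like model of acetonitrile for 89, the other way round for none and too close to call for 10; this pair is one of those counted.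

If a further pair of this class is in question, the gap in the gas phase carries over to the conductor-like model of acetonitrile as it is, within 0.9 kcal/mol in eight cases of ten; a barrier by itself moves by 1.8 kcal/mol in the median, at least twice as far as a gap (0.5 kcal/mol); these numbers are on the change of medium alone, not on how true the continuum model is.

This pair's gap moves by 0.1 kcal/mol, within the 0.9 kcal/mol that eight of ten keep; the order of the two holds, with the methyl member the lower in the gas phase as in the conductor-like model of acetonitrile.

How often such an estimate holds was counted on some computed cases of the class; for further cases it may hold less often.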